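`N#CC[C@@H:1]1[CH:8]=[CH:2][CH2:5][O:3][C:9]1=O>>N#CC/[CH:1]=[CH:8]/[CH:2]=[CH2:5].O=[C:9]=[O:3]`

`O=[C:9]1[O:3][CH2:5][CH:2]=[CH:8][C@@H:1]1Cc1ccccc1>>O=[C:9]=[O:3].c1ccc(C/[CH:1]=[CH:8]/[CH:2]=[CH2:5])cc1`

The two reactions drawn here belong to one class: read from left to right, each is a retro-hetero-Diels-Alder loss of carbon dioxide from a 3,6-dihydro-2-pyranone to a diene.

Both reactions start from the same six-membered ring, a cyclic ester with one ring oxygen and one carbon-carbon double bond. In each reactant, the ring carbon C1 is bonded to the carbonyl carbon C9 and to C8. C8 is double-bonded to C2, C2 is bonded to the methylene carbon C5, C5 is bonded to the ring oxygen O3, and O3 is bonded to C9. Two bonds break in each reaction: C1-C9 and C5-O3. In the same step, as drawn, C1-C8 rises to a double bond, C2-C5 rises to a double bond, C8-C2 drops to a single bond, and O3-C9 rises to a double bond. The one group that differs stands on C1, an atom of the breaking C1-C9 bond. In the cyanomethyl member it is a methylene carbon bearing the cyano group, and in the benzyl member a methylene carbon bearing a phenyl ring. Each reaction gives carbon dioxide, made up of C9, O3 and the carbonyl oxygen. The second product is an open-chain diene with the carbon chain C1, C8, C2, C5, a terminal methylene at C5, and the group of its member on C1.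

Either member's barrier starts from the reactant at its lowest located minimum; every barrier below is an electronic energy in the gas phase; at 1.0 kcal/mol or less a gap counts as too close to call; the energies at both levels rest on the geometries optimised at B3LYP-D3(BJ)/def2-SVP.

At B3LYP/def2-SVP the calculation gives 38.2 kcal/mol for the cyanomethyl member and 39.3 kcal/mol for the benzyl member; the cyanomethyl member's is the lower by 1.1 kcal/mol.

The barriers at B3LYP-D3(BJ)/def2-SVP are 38.9 kcal/mol for the cyanomethyl member and 39.0 kcal/mol for the benzyl member: the two lie 0.1 kcal/mol apart, too close to call.

Between B3LYP/def2-SVP and B3LYP-D3(BJ)/def2-SVP the two barriers move by +0.7 kcal/mol (the cyanomethyl member) and -0.3 kcal/mol (the benzyl member); the gap between the two, counted as the benzyl member's barrier less the cyanomethyl member's, changes from +1.1 kcal/mol to +0.1 kcal/mol, by 1.0 kcal/mol.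

With 387 pairs of 306 reactions of this class counted, a single barrier moves by a median of 0.9 kcal/mol, the gap of a pair by a median of 0.4 kcal/mol, signs left aside; eight of ten gaps keep within 1.0 kcal/mol; counted over the 253 pairs whose gap is called at B3LYP/def2-SVP: the same order at B3LYP-D3(BJ)/def2-SVP in 236, the other order in none, too close to call in 17; this pair is among those counted.

Where a further pair of the class comes in, the gap at B3LYP/def2-SVP carries over to B3LYP-D3(BJ)/def2-SVP as it is, within 1.0 kcal/mol in eight cases of ten; the barriers themselves move at least twice as far: 0.9 kcal/mol in the median against 0.4 kcal/mol; what is counted is how the change of level carries through a pair, not the error of either level.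

With 1.0 kcal/mol, the move of this pair's gap lies within the 1.0 kcal/mol that eight of ten keep; the cyanomethyl member has the lower barrier at B3LYP/def2-SVP; at B3LYP-D3(BJ)/def2-SVP the two are too close to call.

How often such an estimate holds was counted on some computed cases of the class; for further cases it may hold less often.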